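Read off the drawing of `C[c:4]1[n:9][n:7][n:3](-c2ccc(C(F)F)cc2)[n:1]1>>C[C:4]#[N+:1][N-:3]c1ccc(C(F)F)cc1.[N:9]#[N:7]`, a methyl group sits on C4 and an aryl group on N3. As drawn, from left to right, this step is a loss of dinitrogen from a 2,5-disubstituted tetrazole to a nitrile imine. The aryl group is a phenyl ring with a difluoromethyl group para to the ring carbon bonded to N3. The reactant holds a five-membered ring of one carbon and four nitrogens, and as drawn it carries no formal charge. Around that ring the atoms run C4, N9, N7, N3, N1 and back to C4. C4 has N9 and N1 as ring neighbours, and N3 has N7 and N1. N1 stands between the two substituted atoms, and N7 and N9 stand next to each other on the opposite side of the ring. None of N1, N7 and N9 carries a substituent.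

Two bonds break, C4-N9 and N3-N7, and these are the two links that tie N7 and N9 to the remainder of the ring. Both substituents stay where they are: neither the bond from C4 to the methyl carbon nor the bond from N3 to the aryl group stands among those that change. N1 stays bonded to C4 and to N3. No bond forms between atoms that were apart in the reactant. The ring is gone on the product side, and two molecules stand there. N7 and N9 now share a triple bond and bear nothing else, as dinitrogen. In the open chain, C4 bears the methyl group and a triple bond to N1, N1 carries a formal positive charge, and N3, still bearing the aryl group, carries a formal negative charge.

Counted from the minimum at the reactant end of the path: electronic energies, gas phase, geometries from B3LYP-D3(BJ)/def2-SVP throughout. 38.1 kcal/mol at B3LYP-D3(BJ)/def2-SVP, 34.9 kcal/mol at B3LYP-D3(BJ)/def2-TZVP: this step's barrier moves by -3.2 kcal/mol between the two. Over 55 steps of the class, computed alike, that change has a median of -3.4 kcal/mol; its middle eight tenths run from -3.7 kcal/mol to -3.3 kcal/mol: this step lies over the upper end of that span. The barrier at B3LYP-D3(BJ)/def2-SVP with the class's median added came within 0.3 kcal/mol of the barrier at B3LYP-D3(BJ)/def2-TZVP in eight of ten or more of these steps: allow for as much on a next step of the class. For this step too the sum came within the allowance: 34.7 kcal/mol, 0.2 kcal/mol from its barrier at B3LYP-D3(BJ)/def2-TZVP; the allowance is the longer of the span's two sides, so a step beyond the span's nearer end can still lie within the allowance; taken as it is, the barrier at B3LYP-D3(BJ)/def2-SVP misses that at B3LYP-D3(BJ)/def2-TZVP by 3.2 kcal/mol; this step is one of the 55 steps counted.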